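`C[S@@+:2]([CH2:8][CH:1]=[CH2:4])[CH-:7][N+:3](=O)[O-]`

You have one bond to make, C4-C7, and one to break, C8-S2, and you can read both off the reaction as drawn: `C[S@@+:2]([CH2:8][CH:1]=[CH2:4])[CH-:7][N+:3](=O)[O-]>>C[S:2][C@H:7]([CH2:4][CH:1]=[CH2:8])[N+:3](=O)[O-]`. As drawn, from left to right, this step is a [2,3]-sigmatropic rearrangement of an allylic sulfonium or ammonium ylide.

What is the reactant? Start at S2, which carries a formal positive charge and three carbon groups: a methyl group, an allyl chain attached through C8, and C7. It is drawn with a defined configuration. The allyl chain runs from C8 to C1 and on to C4, with its double bond drawn between C1 and C4, which makes C4 the terminal methylene carbon. And what does C7 carry? It has one hydrogen and a formal negative charge, and its third bond goes to N3, the nitrogen of a nitro group. That group has its own pair of formal charges: positive on N3, negative on one oxygen. The reactant as a whole is neutral. C4 and C7 are not bonded to each other here: the path between them runs through C1, C8 and S2.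

Which other bonds change as drawn? C4-C1 drops to a single bond, and C1-C8 rises to a double bond.

What is new in the product? C7 now bears the chain through C4, alongside its hydrogen, its nitro group and S2, and it is drawn as a stereocentre. C8 is now the terminal methylene carbon. S2 is a neutral sulfide sulfur with its methyl group and C7, and neither S2 nor C7 has a formal charge.

Both barriers are electronic energies in the gas phase, counted from the reactant at its lowest located minimum, on geometries from B3LYP-D3(BJ)/def2-SVP. From B3LYP/def2-SVP to B3LYP-D3(BJ)/def2-SVP this step's barrier goes from 3.9 kcal/mol to 3.4 kcal/mol: by -0.5 kcal/mol. The 31 steps of its class computed alike show -0.6 kcal/mol in the median for that change, eight of ten between -1.5 kcal/mol and +0.1 kcal/mol: this step lies inside that span. The barrier at B3LYP/def2-SVP with the class's median added came within 0.9 kcal/mol of the barrier at B3LYP-D3(BJ)/def2-SVP in eight of ten or more of these steps: allow for as much on a next step of the class. For this step too the sum came within the allowance: 3.3 kcal/mol, 0.1 kcal/mol from its barrier at B3LYP-D3(BJ)/def2-SVP; with nothing added the two barriers lie 0.5 kcal/mol apart; this step is itself among the 31 steps counted.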